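Look at the two reactants as drawn. The first is `C[CH2:7][C:5](N)(N)[NH:8][OH:3]`, the amino member, and the second is `C[CH2:7][CH:5](N)[NH:8][OH:3]`, the hydrogen member. In both, C5 carries the ethyl group through C7, one amino group, and the nitrogen N8, which in turn bears the hydroxyl oxygen O3. What is changed? Only the remaining group on C5: a second amino group in one case, a hydrogen atom in the other. The labelled equation for the amino member is `C[CH2:7][C:5](N)(N)[NH:8][OH:3]>>C[CH2:7][NH:8][C:5](N)(N)[OH:3]`. You can read the bond changes off it: C7-N8 forms, C5-O3 forms, C5-C7 breaks and N8-O3 breaks, and the four reacting atoms make up a ring of four atoms at the transition state. The varied group thus sits directly on an atom that exchanges one bond for another.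

What would you expect from the structures alone? The forecaster reasoned that C5 would carry positive character while the ethyl group departs and the oxygen has yet to arrive. It reasoned that two amino groups on that carbon should share this charge better than one amino group beside a hydrogen. The forecaster expected the amino member to have the lower barrier, and it expected a moderate difference since the single amino group should already supply much of the help.

A word on conventions: unless something else is named, an energy here is an electronic energy at ωB97M-V/def2-TZVP on geometries from B3LYP-D3(BJ)/def2-SVP in the gas phase, and a barrier is counted from the minimum at the reactant end of the path. On the ranking, the blind forecast that the amino member would have the lower barrier holds: the barrier in electronic energy above the minimum at the reactant end of the path at ωB97M-V/def2-TZVP//B3LYP-D3(BJ)/def2-SVP in the gas phase for the hydrogen member, 81.4 kcal/mol, is higher than that for the amino member, 70.9 kcal/mol. As for its size, the blind forecast of 4.0 kcal/mol for the gap by which the amino member would lie below the other, both barriers taken in electronic energy above the minimum at the reactant end of the path at ωB97M-V/def2-TZVP//B3LYP-D3(BJ)/def2-SVP in the gas phase, came out 6.5 kcal/mol too small. Stated from one member to the other, the barrier in electronic energy above the minimum at the reactant end of the path at ωB97M-V/def2-TZVP//B3LYP-D3(BJ)/def2-SVP in the gas phase of the amino member lies 10.5 kcal/mol below that of the hydrogen member.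

Now go into the two transition states, and note that bond orders are Wiberg bond orders in the IAO basis and charges are IAO charges, at B3LYP-D3(BJ)/def2-SVP. The group stands on C5. Ask about the bond to the ethyl carbon: C5-C7 at the transition state of the hydrogen member, 2.23 Å, is longer than that bond at the transition state of the amino member, 2.15 Å. Then the bond to the incoming oxygen: C5-O3 at the transition state of the hydrogen member, 2.29 Å, is shorter than that bond at the transition state of the amino member, 2.49 Å. How far along are these bonds within each member? In the calculation, at the transition state of the amino member, C5-O3 is less advanced than C5-C7, and C5-C7 is further along than C5-O3 at the transition state of the hydrogen member. Away from the varied position, the two members are about the same in the C7-N8 distance and the charge on N8, all at the transition state. Where does each step end? The computed end points say that the reaction energy in electronic energy between the minima at the two ends of the path at ωB97M-V/def2-TZVP//B3LYP-D3(BJ)/def2-SVP in the gas phase for the hydrogen member, -32.8 kcal/mol, and that for the amino member, -33.2 kcal/mol, are about the same.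

What charge sits on C5 itself? The optimised structures say that the charge on C5 at the transition state of the amino member, 0.44 e, is more positive than that at the transition state of the hydrogen member, 0.24 e. On the migrating oxygen, the charge on O3 at the transition state of the hydrogen member, -0.77 e, is more positive than that at the transition state of the amino member, -0.81 e. Which charge on O3 goes with which barrier in this pair? In this pair the lower barrier in electronic energy above the minimum at the reactant end of the path at ωB97M-V/def2-TZVP//B3LYP-D3(BJ)/def2-SVP in the gas phase goes with the more negative charge on O3 at the transition state.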